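What can be read off the drawings alone? The reactants are `[H]/N=[CH:3]\C` and `[OH:7][CH:1]=[O:5]`. C3 is the carbon of a carbon-nitrogen double bond; it bears a methyl group and the hydrogen H3. In the acid, C1 sits between the doubly bonded oxygen O5 and the hydroxyl oxygen O7, which bears H7. The products are `[H]/N=[C:3](\C)[O:5][CH:1]=[O:7]` and `[H][H]`.

Which bonds have to change? C3-O5 forms and H7-H3 forms. C3-H3 breaks and H7-O7 breaks. In the drawings C1-O5 drops to a single bond and C1-O7 rises to a double bond. The reacting atoms make up a ring of six.

What would one guess with nothing else in hand? The forecaster reasoned that making dihydrogen from a carbon-bound and an oxygen-bound hydrogen should demand a largely broken carbon-hydrogen bond. It reasoned that the new carbon-oxygen bond should pay little back, since the forecaster thought the methyl-bearing imine carbon only weakly electrophilic. The barrier was therefore expected to be beyond thermal reach. The forecaster judged the release of H7 from O7 to be an easy motion, so that bond should be clearly stretched. The forecaster pictured C3-O5 as the sluggish part, so it should still be long and less developed than the oxygen-hydrogen cleavage.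

Before any number, whose numbers are they?

The RGD1 data set reports no path followed from this saddle point at a DFT level; it assigned the saddle point to this reaction with a trained classifier. The saddle point and the energies are the set's: electronic energies at B3LYP-D3/TZVP in the gas phase, each side as the set optimised it, each molecule on its own. Ours, at B3LYP-D3(BJ)/def2-SVP on the set's geometries, are the bond orders (Wiberg, IAO basis) and the IAO charges.

How long are the four bonds? The saddle point shows 0.91 Å for H7-H3 and 1.85 Å for C3-O5 and 1.54 Å for C3-H3 and 1.38 Å for H7-O7 at the transition state. On the new carbon-oxygen contact: the forecast of 2.00 Å for C3-O5 came out 0.15 Å too long, which counts as a hit. On the acid's bond to hydrogen: the forecast of 1.30 Å for H7-O7 came out 0.08 Å too short, which counts as a hit.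

A length alone says nothing about the share of a change, which calls for bond orders. On the two breaking bonds: C3-H3 stands at 64% of its change in bond order, and H7-O7 stands at 64% of its change in bond order. On the two forming bonds: H7-H3 stands at 50% of its change in bond order, and C3-O5 stands at 47% of its change in bond order. On the pair that was asked about: the blind forecast that H7-O7 would be further along than C3-O5 at the transition state holds: at the transition state, H7-O7 is further along than C3-O5. Where does the saddle point stand as a whole? The four forming and breaking bonds have made 56% of their change in bond order on average at the transition state, and the transition state is central.

Do the two hydrogens that meet carry opposite charge? The calculation gives a charge of -0.08 e on H3 at the transition state and a charge of 0.19 e on H7.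

What has become of the formate's two carbon-oxygen bonds? The calculation gives a bond order of 1.42 for C1-O5 and a bond order of 1.51 for C1-O7.

Only now, how high is it? The calculation gives a barrier of 64.8 kcal/mol above the separate reactants. On that height: the blind forecast of 62.0 kcal/mol for the barrier came out 2.8 kcal/mol too low. How do the two sides compare? The calculation gives a 10.9 kcal/mol reaction energy. For the way back the calculation gives a reverse barrier above the separate products that comes to 53.9 kcal/mol. A second calculation, at the more reliable ωB97M-V/def2-TZVP//B3LYP-D3(BJ)/def2-SVP and with each molecule at its lowest located minimum, gives this step a forward barrier of 73.8 kcal/mol.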